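The isopropoxy member: `C=C/[CH:3]=[CH:9]\[CH:6]=[CH:4]/[CH2:7]OC(C)C>>C=C[CH2:3]/[CH:9]=[CH:6]\[CH:4]=[CH:7]\OC(C)C`

The cyclobutyl member: `C=C/[CH:3]=[CH:9]\[CH:6]=[CH:4]/[CH2:7]C1CCC1>>C=C[CH2:3]/[CH:9]=[CH:6]\[CH:4]=[CH:7]\C1CCC1`

Read from left to right, both reactions drawn here are of one class: each is a [1,5]-sigmatropic hydrogen shift.

Same skeleton both times. Each reactant is an open chain of seven carbons with three conjugated double bonds: a terminal vinyl group on C3, a double bond between C3 and C9, another between C6 and C4, and at the saturated end C7, which carries H7. The same changes happen in both members. H7-C7 breaks and H7-C3 forms, with H7 passing from one end of the triene unit to C3. Along the chain, C9-C3 drops to a single bond and C4-C6 drops to a single bond, while C6-C9 rises to a double bond and C7-C4 rises to a double bond.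

The one change between members is the group on C7. In the isopropoxy member it is an isopropoxy group, bound through its oxygen; in the cyclobutyl member it is a cyclobutyl group, bound through a carbon of its four-membered ring. Either way it sits directly on the carbon that gives up H7, and no bond inside the group forms or breaks. Each product is again an open chain with three double bonds: the vinyl group now stands on the methylene carbon C3, and a diene runs from C9 to C7, with the group on its end carbon, C7.

The numbers compared are electronic energies in the gas phase; the energies at both levels rest on the geometries optimised at B3LYP-D3(BJ)/def2-SVP; gaps of 1.0 kcal/mol or less are left uncalled; for either member a barrier is the height above the reactant at its lowest located minimum.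

For the isopropoxy member the barrier at M06-2X/def2-TZVP is 37.9 kcal/mol, for the cyclobutyl member it is 42.5 kcal/mol; between the two lies a gap of 4.6 kcal/mol, the isopropoxy member being the lower.

The isopropoxy member's barrier stands at 37.3 kcal/mol and the cyclobutyl member's at 41.9 kcal/mol at ωB97M-V/def2-TZVP; the gap is 4.6 kcal/mol, and the lower barrier is the isopropoxy member's.

The barriers move by -0.6 kcal/mol for the isopropoxy member and by -0.6 kcal/mol for the cyclobutyl member between M06-2X/def2-TZVP and ωB97M-V/def2-TZVP; the gap, the cyclobutyl member's barrier less the isopropoxy member's, stays at +4.6 kcal/mol: unchanged to the tenth.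

For the 243 pairs counted in this class, which 139 reactions make up, by size, the median move is 0.2 kcal/mol for a barrier and 0.2 kcal/mol for a gap, and eight gaps of ten move by 0.5 kcal/mol or less; where the gap is called at M06-2X/def2-TZVP, in 111 pairs, the order holds at ωB97M-V/def2-TZVP in 102, turns in none and is too close to call in 9; the class's count takes in this pair too.

For a further pair of this class, the gap at M06-2X/def2-TZVP carries over to ωB97M-V/def2-TZVP as it is, within 0.5 kcal/mol in eight cases of ten; a barrier by itself moves by 0.2 kcal/mol in the median, no further than a gap (0.2 kcal/mol); the 0.5 kcal/mol comes from the spread of the gaps' moves and says nothing of the error of either level.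

This pair's gap moves by 0.0 kcal/mol, within the allowance of 0.5 kcal/mol; the order of the two holds, with the isopropoxy member the lower at M06-2X/def2-TZVP as at ωB97M-V/def2-TZVP.

How often such an estimate holds was counted on some computed cases of the class; for further cases it may hold less often.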